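Start at the reactant end, where every bond still stands as drawn on the left. The step to read is `CC(C)/[CH:7]=[N+:8]1\CCC(=O)[N-:9]1.[CH2:6]=[O:3]>>CC(C)[C@H:7]1[N:8]2CCC(=O)[N:9]2[CH2:6][O:3]1`. The step drawn here, read from left to right, is a 1,3-dipolar cycloaddition of an azomethine imine to a carbonyl group.

On the left sit two partners. The first, `CC(C)/[CH:7]=[N+:8]1\CCC(=O)[N-:9]1`, is built on a five-membered ring with two neighbouring nitrogens, two methylene carbons and a carbonyl carbon. N8 carries the formal plus charge and a double bond out of the ring to C7, and C7 bears an isopropyl group and one hydrogen. N9, the other ring nitrogen, carries the formal minus charge and is bonded to the carbonyl carbon. The second partner, `[CH2:6]=[O:3]`, is formaldehyde, with a double bond between C6 and O3.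

Now read across to the right-hand side, `CC(C)[C@@H:7]1[O:3][CH2:6][N:9]2C(=O)CC[N:8]12`. Two bonds form: C7-O3 and N9-C6. C7-N8 drops to a single bond, and O3-C6 drops to a single bond. The drawn product holds two five-membered rings that share the nitrogen-nitrogen bond. In the new ring C7 stands between N8 and O3, and C6 stands between N9 and O3.

A chemist who plans to make this ring wants two things from a computed path: where the top lies and how high the top is. Throughout, unless something else is named, barriers are counted from the complex of the two partners and given in electronic energy, in the gas phase, at B3LYP-D3(BJ)/def2-SVP. Also, bond orders are Wiberg bond orders in the IAO basis.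

Take the two pairs of atoms that the new bonds join, C7 with O3 and N9 with C6: the point at 1% of the stretch of the path in which the bonds change has an electronic energy at B3LYP-D3(BJ)/def2-SVP in the gas phase of 0.9 kcal/mol above the complex of the two partners, with 2.55 Å for C7-O3 (bond order 0.05), 2.38 Å for N9-C6 (0.15). For C7-O3 and N9-C6, the path runs in one stage.

Where does the transition state lie? 51% of the stretch of the path in which the bonds change lies before the transition state. Is that early or late for C7-O3 and N9-C6? Early or late is judged here by the bond orders: on average the two forming bonds have come 39% of their way at the transition state (early under 40%, late over 60%), which makes it early; the place on the way, in per cent of the stretch, is a second measure. How high is the climb to that transition state? For C7, O3, N9 and C6 to get there, the calculation gives a barrier that comes to 6.9 kcal/mol in electronic energy above the complex of the two partners at B3LYP-D3(BJ)/def2-SVP in the gas phase, and right beside that comes a barrier that comes to 6.5 kcal/mol in electronic energy above the complex of the two partners at ωB97M-V/def2-TZVP//B3LYP-D3(BJ)/def2-SVP in the gas phase.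

Back to the same pairs of atoms, C7 with O3 and N9 with C6: the point at 98% of the stretch of the path in which the bonds change has an electronic energy at B3LYP-D3(BJ)/def2-SVP in the gas phase of 13.1 kcal/mol below the complex of the two partners, with 1.50 Å for C7-O3 (bond order 0.87), 1.51 Å for N9-C6 (0.92). The path goes on beyond the point at 98% of that stretch: the energy there is still 6.1 kcal/mol above the minimum at the product end of the path. The step as a whole comes with a -19.2 kcal/mol reaction energy in electronic energy between the minima at the two ends of the path at B3LYP-D3(BJ)/def2-SVP in the gas phase.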